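`Cl[C:2]([CH:7]=[C:3]=[O:8])=[O:4].COCC[C:1](C)=[O:5]>>COCC[C@:1]1(C)[O:4][C:2](Cl)=[CH:7][C:3](=[O:8])[O:5]1`

`Cl[C:2]([CH:7]=[C:3]=[O:8])=[O:4].C[C:1](CC(F)F)=[O:5]>>C[C@:1]1(CC(F)F)[O:4][C:2](Cl)=[CH:7][C:3](=[O:8])[O:5]1`

The two reactions drawn here belong to one class: read from left to right, each is a [4+2] cycloaddition of an alpha-oxoketene with a carbonyl compound to a 1,3-dioxin-4-one.

The ketene is the same in the methoxymethyl member and the difluoromethyl member: C3 carries O8 at the ketene end, C7 bears one hydrogen, and C2 carries O4 and the chlorine of an acid chloride. The partner in each is a ketone, with C1 double-bonded to O5 and carrying a methyl group and a methylene carbon. In both reactions two bonds form: O4-C1 and C3-O5. No bond breaks outright as drawn. The C2-C7 bond rises to a double bond, while O4-C2, C7-C3 and C1-O5 each drop to a single bond. The chlorine stays on C2, and O8 stays on C3 as a carbonyl oxygen. The one change lies in what hangs on the methylene carbon. In the methoxymethyl member that carbon carries the methoxymethyl group; in the difluoromethyl member it carries the difluoromethyl group. Either group sits further off from the reacting atoms, with one carbon between it and C1. Each product is a six-membered ring of C1, O4, C2, C7, C3 and O5, with the methyl group and the side chain on C1.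

For either member a barrier is the height above the separated molecules; electronic energy and the gas phase hold for every barrier here; both levels are asked on one set of geometries, optimised at B3LYP-D3(BJ)/def2-SVP; at 1.0 kcal/mol or less a gap counts as too close to call.

At M06-2X/def2-TZVP one finds a barrier of 3.1 kcal/mol for the methoxymethyl member and of 4.9 kcal/mol for the difluoromethyl member; the gap is 1.8 kcal/mol, and the lower barrier is the methoxymethyl member's.

At ωB97M-V/def2-TZVP the barrier is 2.7 kcal/mol for the methoxymethyl member and 4.0 kcal/mol for the difluoromethyl member: the methoxymethyl member has the lower one, by 1.3 kcal/mol.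

The methoxymethyl member's barrier moves by -0.4 kcal/mol from M06-2X/def2-TZVP to ωB97M-V/def2-TZVP, the difluoromethyl member's by -0.9 kcal/mol; taken as the difluoromethyl member's barrier less the methoxymethyl member's, the gap is +1.8 kcal/mol at M06-2X/def2-TZVP and +1.3 kcal/mol at ωB97M-V/def2-TZVP, a move of 0.5 kcal/mol.

With 628 pairs of 377 reactions of this class counted, a barrier's move has a median size of 1.3 kcal/mol, a gap's move one of 0.3 kcal/mol, and eight of ten gaps move by no more than 0.6 kcal/mol; where the gap is called at M06-2X/def2-TZVP, in 302 pairs, the order holds at ωB97M-V/def2-TZVP in 245, turns in none and is too close to call in 57; this pair is one of those counted.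

Turning to a further pair of the class, the gap at M06-2X/def2-TZVP stands for the gap at ωB97M-V/def2-TZVP, give or take 0.6 kcal/mol in eight cases of ten; the barriers themselves move at least twice as far: 1.3 kcal/mol in the median against 0.3 kcal/mol; how true either level is lies outside these numbers.

For this pair the gap's move is 0.5 kcal/mol: within the 0.6 kcal/mol of eight in ten; the methoxymethyl member has the lower barrier at M06-2X/def2-TZVP and at ωB97M-V/def2-TZVP alike: the order holds.

How often such an estimate holds was counted on some computed cases of the class; for further cases it may hold less often.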